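Note to self, read the drawing first: `c1ccc([C:6]#[N+:8][S-:7])cc1.C/[CH:2]=[CH:3]\OC(F)(F)F>>C[C@H:2]1[S:7][N:8]=[C:6](c2ccccc2)[C@H:3]1OC(F)(F)F`. The phenyl ring sits on C6, C6 is bound to N8, and S7 ends that chain. On the alkene, C3 carries the trifluoromethoxy group and C2 carries the methyl group, and the two substituents are cis as drawn.

As drawn, from left to right, this step is a 1,3-dipolar cycloaddition of a nitrile sulfide to an alkene.

Two bonds form, C6-C3 and S7-C2, while C3-C2 drops to a single bond and C6-N8 drops from a triple to a double bond. The product `C[C@H]1SN=C(c2ccccc2)[C@H]1OC(F)(F)F` holds a five-membered ring.

From the structures, the trifluoromethoxy group should still donate lone-pair density into the alkene. The forecaster reasoned that the trifluoromethyl group would pull on that lone pair and leave the alkene only mildly nucleophilic. It reasoned that the natural polarization would put C6 on C2 and sulfur on C3. The forecaster argued that joining C6 to C3 would be a polarity mismatch that would cost energy. The cis arrangement should add to that cost. Against this, nitrile sulfides should be intrinsically very reactive dipoles with an easily bent skeleton.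

For the overall energy change, the forecaster reasoned that two pi bonds would be traded for two sigma bonds. The dipole was thought to be a high-energy species. Loss of the alkene pi bond and the weak carbon-sulfur bond should temper this somewhat.

What follows is electronic energy at ωB97M-V/def2-TZVP on geometries from B3LYP-D3(BJ)/def2-SVP in the gas phase, with each barrier counted from the separated molecules, wherever nothing else is named.

The saddle point stands at a 12.3 kcal/mol barrier at ωB97M-V/def2-TZVP//B3LYP-D3(BJ)/def2-SVP in the gas phase, in electronic energy, above the separated molecules.

The blind forecast of 14.0 kcal/mol for the barrier in electronic energy above the separated molecules at ωB97M-V/def2-TZVP//B3LYP-D3(BJ)/def2-SVP in the gas phase proved 1.7 kcal/mol too high, which counts as a hit.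

Now the other zero, the minimum at the reactant end of the path: the same saddle point carries a 19.9 kcal/mol barrier at ωB97M-V/def2-TZVP//B3LYP-D3(BJ)/def2-SVP in the gas phase, in electronic energy, above the complex of the two partners.

The distance between the two zeros has a second reading.

Counted from the complex of the two partners the barrier in electronic energy at B3LYP-D3(BJ)/def2-SVP in the gas phase is 9.5 kcal/mol higher than counted from the separated molecules. Keep basis-set superposition in mind: with a double-zeta basis, partners that sit close use each other's basis functions, so the complex and the saddle point both come out a few kcal/mol too low relative to the separated molecules.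

What do other levels make of the same saddle point? Level after level on the same structures (the saddle point and the minima on both sides, from B3LYP-D3(BJ)/def2-SVP), the barrier in electronic energy above the separated molecules in the gas phase reads 7.9 kcal/mol at B3LYP-D3(BJ)/def2-SVP, 11.4 kcal/mol at ωB97X-D/def2-SVP, 15.1 kcal/mol at ωB97X-D/def2-TZVP and 12.3 kcal/mol at ωB97M-V/def2-TZVP.

One shift at a time: set against B3LYP-D3(BJ)/def2-SVP, ωB97X-D/def2-SVP//B3LYP-D3(BJ)/def2-SVP raises the barrier, counted from the separated molecules, by 3.5 kcal/mol; both barriers are in electronic energy in the gas phase.

Next, set against B3LYP-D3(BJ)/def2-SVP, ωB97X-D/def2-TZVP//B3LYP-D3(BJ)/def2-SVP raises the barrier, counted from the separated molecules, by 7.2 kcal/mol; both barriers are in electronic energy in the gas phase.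

Where does the step lead? The path ends at a reaction energy of -40.5 kcal/mol at ωB97M-V/def2-TZVP//B3LYP-D3(BJ)/def2-SVP in the gas phase, in electronic energy, between the minima at the two ends of the path. The step also has a reaction energy of -31.5 kcal/mol at B3LYP-D3(BJ)/def2-SVP in the gas phase, in electronic energy, between the minima at the two ends of the path. The full balance comes to a reaction energy of -48.8 kcal/mol at ωB97M-V/def2-TZVP//B3LYP-D3(BJ)/def2-SVP in the gas phase, in electronic energy, between the separate, relaxed molecules of the two sides.

The blind forecast of -52.0 kcal/mol for the reaction energy in electronic energy between the separate, relaxed molecules of the two sides at ωB97M-V/def2-TZVP//B3LYP-D3(BJ)/def2-SVP in the gas phase proved 3.2 kcal/mol too low.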